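Which groups sit next to the metal? Look at the step: `[CoH:6]<-1(<-[C-]#[O+])(<-[CH2:3]=[CH:2]1c1ccccc1-c1n(C)c(c2c(cc(cc2)C)c1Br)=O)(<-[P:1](C)(C)C)<-[C-:5]#[O+]>>[Co:6](<-[C-:5]#[O+])([CH2:3][CH2:2]c1c(-c2n(C)c(=O)c3ccc(cc3c2Br)C)cccc1)(<-[C-]#[O+])<-[P:1](C)(C)C`. At the start Co6 carries trimethylphosphine and two carbon monoxide ligands. Also on Co6 sit H6 and an alkene, held side-on through C2 and C3. C2 carries a benzene ring, and the ortho carbon of that ring bears a brominated, methylated isoquinolinone. What does the step do with these neighbours? As drawn, the step is an insertion of an alkene into a cobalt-hydrogen bond that gives the linear alkyl. C2-H6 forms, and Co6-H6 and Co6-C2 pass into an agostic contact. Where does the alkene begin? The alkene starts lined up with the bond from Co6 to H6. The energies and geometries are those of OrbMol v2, which is a neural network potential; OrbMol v2 approximates ωB97M-V/def2-TZVPD, and a small network trained at this level on similar steps corrected geometries and energies alike. And where does the phosphine stand? At the start P1 stands opposite H6 on Co6, and at the end it still stands opposite H6. The complex was treated as a singlet at all three points.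

The forecaster saw the structures, the type of step, the method and a remark on the start, and no number. The forecaster read the start as a saturated five-coordinate metal hydride whose alkene was already aligned, and it reasoned that little reorganisation was needed, leaving a short four-centred slip of H6 onto C2 while C3 stayed on the metal. It judged that hydrogen moved easily, its spherical orbital bonding in several directions at once, and that the strong carbon-hydrogen bond formed repaid much of the cost. Against this it weighed a product that was formally unsaturated and had lost the alkene's back-bonding, with only a possible agostic contact to soften the loss. It reasoned that the two carbon monoxide ligands left the metal less electron-rich, while the trimethylphosphine opposite H6 pushed density into that bond and loosened the hydride somewhat. It expected some lost conjugation at the aryl-bearing carbon, though it judged this loss minor, the ortho-substituted ring probably being twisted already, and it took the isoquinolinone group for a source of mild strain, remote from the metal. It expected a low barrier and a reaction slightly uphill, the gain in sigma bonding being offset by unsaturation. It pictured the saddle point as early to central, with Co6-H6 only modestly stretched, C2-H6 still long and the hydrogen clearly bridging.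

How much energy does the step take? The zero is the starting form, in gas-phase electronic energy. The path takes a climb of 5.4 kcal/mol to the saddle point. A single initial conformer underlies the barrier. How did the forecast fare on that climb? On the barrier the forecaster named 9.0 kcal/mol, which is 3.6 kcal/mol too high. And where does the step finish? The end lies 4.3 kcal/mol above the start. For end minus start the forecast was 1.0 kcal/mol, 3.3 kcal/mol too low.

Now follow the hydrogen: how far is H6 from C2? At the transition state C2-H6 is 1.57 Å, after the step 1.27 Å. The guess of 1.68 Å for C2-H6 in the transition structure turned out 0.11 Å too long. How tightly does Co6 keep H6? Co6-H6 is 1.48 Å before the step, 1.50 Å in the transition structure and 1.59 Å after the step. The guess for Co6-H6 in the transition state, 1.54 Å, lay 0.04 Å too long. What happens to the metal's hold on C2? Before the step Co6-C2 is 2.19 Å, at the saddle point 2.14 Å, after the step 2.14 Å. At the end H6 and C2 are held by Co6 in an agostic contact that is not drawn. What about the old alkene bond? At the saddle point C2-C3 reads 1.41 Å; it is 1.37 Å before the step and 1.47 Å after the step. And C3, the carbon that stays on the metal? Co6-C3 goes from 2.05 Å in the transition structure to 1.98 Å after the step. Do the ligands feel the change? Co6-C5 moves from 1.75 Å before the step to 1.78 Å in the transition state and to 1.81 Å after the step. Co6-P1 is 2.18 Å before the step, 2.16 Å in the transition state and 2.13 Å after the step.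

How far can you trust these energies? One barrier of the step, forward or back, lies near the method's error. Zero-point energy is missing from the electronic energies, and a hydrogen moves in this step. What does the calculation leave aside? Forms with the ligands rearranged were not computed. No other reactive group of the molecule was examined. Only this step of the cycle was computed. Which carbon ends on cobalt was set by the drawing and not found by the calculation.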